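`Fc1ccccc1[C:7]#[N+:4][S-:2].CS[CH:8]=[CH2:5]>>CS[C@H:8]1[S:2][N:4]=[C:7](c2ccccc2F)[CH2:5]1`

`N#CC[C:7]#[N+:4][S-:2].CS[CH:8]=[CH2:5]>>CS[C@@H:8]1[S:2][N:4]=[C:7](CC#N)[CH2:5]1`

One class holds both reactions shown: taken from left to right as drawn, either one is a 1,3-dipolar cycloaddition of a nitrile sulfide to an alkene.

The 2-fluorophenyl member and the cyanomethyl member share one partner on the left-hand side: the alkene with a methylsulfanyl group on C8 and a methylene end at C5. The other partner on that side, in each case, is a nitrile sulfide, its chain running C7, N4, S2, with a formal positive charge on N4 and a formal negative charge on S2. The right-hand side of each reaction holds a single molecule, built on a five-membered ring of three carbon atoms, one nitrogen and one sulfur. Its ring atoms run S2, N4, C7, C5, C8, and it carries no formal charges. Two bonds are new on the right-hand side: C7-C5 forms and S2-C8 forms. C5-C8 drops to a single bond, and C7-N4, drawn triple on the left-hand side, is drawn double on the right-hand side. The one group that is changed stands directly on C7, an atom whose bonds change, on both sides. In the 2-fluorophenyl member it is a benzene ring joined to C7 through one ring carbon, with fluorine on the adjacent ring carbon. In the cyanomethyl member it is a methylene carbon joined to C7 and bearing the cyano group.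

Both reaction energies are defined alike: the difference between the separate, relaxed molecules of the two sides, with the left-hand side subtracted; the four reaction energies are electronic energies, computed for the gas phase; lower means further towards the negative; at 1.0 kcal/mol or less apart, two reaction energies are too close to call; the structures of reactants and products were optimised once, at B3LYP-D3(BJ)/def2-SVP, and both levels use them.

At B3LYP/def2-SVP the reaction energy of the 2-fluorophenyl member is -34.9 kcal/mol and that of the cyanomethyl member -43.3 kcal/mol; the two differ by 8.4 kcal/mol, with the cyanomethyl member the lower.

The 2-fluorophenyl member has a reaction energy of -45.1 kcal/mol at B3LYP-D3(BJ)/def2-SVP, the cyanomethyl member one of -53.8 kcal/mol: a difference of 8.7 kcal/mol, and the cyanomethyl member lies lower.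

The difference, the cyanomethyl member's reaction energy less the 2-fluorophenyl member's, is itself a reaction energy: that of a formal exchange, the cyanomethyl member's reaction run forwards and the 2-fluorophenyl member's run backwards.

The 2-fluorophenyl member's reaction energy shifts by -10.2 kcal/mol between B3LYP/def2-SVP and B3LYP-D3(BJ)/def2-SVP; the cyanomethyl member's shifts by -10.5 kcal/mol; the difference reads -8.4 kcal/mol at B3LYP/def2-SVP and -8.7 kcal/mol at B3LYP-D3(BJ)/def2-SVP and so changes by 0.3 kcal/mol.

From 621 reactions of this class 1,131 pairs were formed and counted: the median shift of a reaction energy is 10.1 kcal/mol in size, the median change of a difference 0.9 kcal/mol; eight in ten differences change by 1.9 kcal/mol or less; for the 879 pairs that can be ranked at B3LYP/def2-SVP, the ranking at B3LYP-D3(BJ)/def2-SVP is the same in 792, reversed in 6 and too close to call in 81; this pair was itself counted.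

Given a further pair from this class, carry the difference at B3LYP/def2-SVP over unchanged; eight times out of ten the difference at B3LYP-D3(BJ)/def2-SVP lies within 1.9 kcal/mol of that; the lower member stays the lower in 792 of 879 pairs that can be ranked; one reaction energy alone shifts by 10.1 kcal/mol in the median, at least double the 0.9 kcal/mol of a difference; the accuracy of either level is not what these counts test.

This pair: a change of 0.3 kcal/mol in the difference, within the 1.9 kcal/mol that covers eight pairs in ten; the ranking is the same both times: the cyanomethyl member lies lower at B3LYP/def2-SVP and at B3LYP-D3(BJ)/def2-SVP.

How often such an estimate holds was counted on some computed cases of the class; for further cases it may hold less often.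

The reaction energies are better taken from ωB97M-V/def2-TZVP, which on the same geometries gives -52.2 kcal/mol for the 2-fluorophenyl member and -60.7 kcal/mol for the cyanomethyl member.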